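Look at the board, everyone: `C[C:9]#[CH:6].C[CH:4](N)[CH:5](C)N>>C[CH:9]=[CH2:6].C/[C:4](N)=[C:5](\C)N`. Start on the left with what the drawing gives you. C4 and C5 are neighbours, and each of them carries one amino group, one methyl group and one hydrogen: H4 sits on C4 and H5 sits on C5. In the other molecule, C9 carries a methyl group and C6 carries its own hydrogen, and a triple bond joins the two.

What has to happen to reach the right-hand side? H5 ends up on C9, so C5-H5 breaks and C9-H5 forms. H4 ends up on C6, so C4-H4 breaks and C6-H4 forms. That makes two bonds broken and two formed. C5-C4 rises to a double bond, and C9-C6 is drawn triple on the left and double on the right. The amino and methyl groups stay where they are drawn. Now count the atoms that take part: C4, C5, H5, C9, C6 and H4 form a ring of six atoms at the transition state.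

Before any number, what would you expect from these structures? The forecaster reasoned that the lone pairs on the two nitrogens would make the carbon-hydrogen bonds cheaper to loosen. It argued that breaking two strong bonds to saturated carbon in one event would still be costly. The forecaster reasoned that hydrogenating the alkyne would gain more than dehydrogenating the diamine would lose. It concluded that this balance would put the transition state near the middle of the path. The forecaster assumed that the diamine side was symmetric, so that any unevenness would have to come from the alkyne. It reasoned that the terminal carbon C6 should take its hydrogen more easily. It took C9, with its methyl group, to be the better site to hold the radical or carbanion character that would build up, a premise that is right for a radical but mistaken for a carbanion, which a methyl group usually destabilises. The forecaster concluded that C6-H4 should therefore change ahead of C5-H5. It inferred that the path would run in two stages, with the first hydrogen largely across before the second moved.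

Now walk along the path. What follows is electronic energy at B3LYP-D3(BJ)/def2-SVP in the gas phase wherever nothing else is named, with each barrier counted from the complex of the two partners. Charges are IAO charges and bond orders are Wiberg bond orders in the IAO basis. What do you look for at a point on the path? For each hydrogen you want two lengths, one to the carbon it is leaving and one to the carbon it is reaching, each with its bond order. Here is the first point to read that way: at 50% of the stretch of the path in which the bonds change the electronic energy at B3LYP-D3(BJ)/def2-SVP in the gas phase is 40.5 kcal/mol above the complex of the two partners, with C9-H5 at 1.46 Å (bond order 0.31), C6-H4 at 1.64 Å (0.21), C5-H5 at 1.25 Å (0.61), C4-H4 at 1.17 Å (0.72).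

Where does the transition state lie? The transition state lies at 55% of the stretch of the path in which the bonds change. The calculation gives this saddle point a barrier in electronic energy above the complex of the two partners at B3LYP-D3(BJ)/def2-SVP in the gas phase that comes to 41.8 kcal/mol. Beside it stands a barrier in electronic energy above the complex of the two partners at ωB97M-V/def2-TZVP//B3LYP-D3(BJ)/def2-SVP in the gas phase that comes to 52.0 kcal/mol.

The blind forecast of 44.0 kcal/mol for the barrier in electronic energy above the complex of the two partners at B3LYP-D3(BJ)/def2-SVP in the gas phase lies 2.2 kcal/mol over the calculated value. As for the place of the saddle point, the blind forecast that the transition state would be central holds: judged by how far the bond changes have come, the transition state is central.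

Turn next to the sequence of the bonds. C5-H5 reaches half of its change at 55% of the stretch of the path in which the bonds change, and C6-H4 reaches half of its change at 62% of that stretch. The blind forecast that C6-H4 would change before C5-H5 along the path has the numbers leaning against it: they put C5-H5 ahead, though not by enough on every measure for a firm call. And the shape of the whole path? The forecast that the path would run in two stages does not hold: along the path the bonds change in one stage.

What do the same four bonds look like at the final point we shall take? Read them off in the same way as before, hydrogen by hydrogen: at 99% of the stretch of the path in which the bonds change the electronic energy at B3LYP-D3(BJ)/def2-SVP in the gas phase is 2.6 kcal/mol above the complex of the two partners, with C9-H5 at 1.11 Å (bond order 0.87), C6-H4 at 1.10 Å (0.91), C5-H5 at 1.77 Å (0.06), C4-H4 at 2.02 Å (0.04). At 99% of that stretch the path is not yet at its end: the energy there lies 26.3 kcal/mol above the minimum at the product end of the path. The whole step has a reaction energy of -23.7 kcal/mol in electronic energy between the minima at the two ends of the path at B3LYP-D3(BJ)/def2-SVP in the gas phase.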